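Look at what stays put in both reactions. Each reactant holds a six-membered ring with one sulfur in it and two methyl groups on a carbon beside that sulfur. Each reaction opens that ring at the corresponding place. Here is the acetoxy reaction: `CC(=O)O[C:6]1=[CH:3][CH:2]=[CH:9][C:7](C)(C)[S:4]1>>CC(=O)O[C:6](/[CH:3]=[CH:2]\[CH:9]=[C:7](C)C)=[S:4]`. And here is the ethoxy one: `CCO[C:6]1=[CH:3][CH:2]=[CH:9][C:7](C)(C)[S:4]1>>CCO[C:6](/[CH:3]=[CH:2]\[CH:9]=[C:7](C)C)=[S:4]`.

Read the labels with me. S4-C7 breaks, and it is the one bond that breaks as drawn. What else do you see along the chain? S4-C6, C7-C9 and C2-C3 each rise to a double bond. C3-C6 and C9-C2 each drop to a single bond.

So what differs? One group, on C6: acetoxy in one reactant, ethoxy in the other. C6 is bonded to S4, so the group stands one atom off the breaking bond, and S4-C6 and C3-C6 meet at the very atom that carries it.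

What should you ask? Does swapping the group move the barrier, and in which direction? What happens at S4, the end of the breaking bond that touches C6? And at C7, the other end?

Energies need a convention: what follows is electronic energy at ωB97M-V/def2-TZVP on geometries from B3LYP-D3(BJ)/def2-SVP in the gas phase wherever nothing else is named, with each barrier counted from the reactant at its lowest located minimum. In the calculation, from the ethoxy member to the acetoxy member the barrier in electronic energy above the reactant at its lowest located minimum at ωB97M-V/def2-TZVP//B3LYP-D3(BJ)/def2-SVP in the gas phase goes up by 4.8 kcal/mol, from 25.4 kcal/mol to 30.2 kcal/mol. Set a second pair of numbers next to that: the barrier in electronic energy above the reactant at its lowest located minimum at B3LYP-D3(BJ)/def2-SVP in the gas phase for the acetoxy member, 22.2 kcal/mol, is higher than that for the ethoxy member, 16.4 kcal/mol.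

Now go to the transition states, one member beside the other. For the charges, note this: the bond orders are of Wiberg's kind, in the IAO basis and the charges are IAO charges, at B3LYP-D3(BJ)/def2-SVP. Where do the two saddle points stand on the path? The transition state is late in both members.

Take the breaking bond one end at a time, starting with S4, the end bonded to C6. What sits there? In the computed structures, the charge on S4 at the transition state of the acetoxy member, -0.08 e, is more positive than that at the transition state of the ethoxy member, -0.15 e. Then C7, the end with the two methyl groups: the charge on C7 at the transition state of the ethoxy member, 0.13 e, and that at the transition state of the acetoxy member, 0.14 e, are about the same.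

Where does each step end, once the ring is open? The reaction energy in electronic energy between the separate, relaxed molecules of the two sides at ωB97M-V/def2-TZVP//B3LYP-D3(BJ)/def2-SVP in the gas phase for the ethoxy member, 5.5 kcal/mol, is lower than that for the acetoxy member, 15.4 kcal/mol.

Does the charge on S4 at the transition state go along with the barrier in this pair?

In this pair the lower barrier in electronic energy above the reactant at its lowest located minimum at ωB97M-V/def2-TZVP//B3LYP-D3(BJ)/def2-SVP in the gas phase goes with the more negative charge on S4 at the transition state.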